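Which bonds have to be made and broken in `CCOC(=O)/[C:7](=[C:3](\C)[CH-:2][N+:10](C)=[CH2:5])[CH3:9]>>CCOC(=O)[C:7](/[C:3](C)=[CH:2]\[N:10](C)[CH3:5])=[CH2:9]`? H9-C5 forms and H9-C9 breaks. The step drawn here, read from left to right, is a [1,6] shift of hydrogen from a methyl group, cis to the dipole on the far carbon of the vinyl group, to the methylene end of a vinyl azomethine ylide, giving an N-methyl-1-aminodiene.

What can be read off the drawing? H9 starts on C9, the methyl carbon attached to C7, and C7 also carries the ester group. C5 is the methylene carbon on N10. In the reactant N10 bears the formal positive charge and C2 the formal negative one; the product bears neither. The skeleton is redrawn as well: C9-C7 rises to a double bond, C3-C2 rises to a double bond, C7-C3 drops to a single bond and N10-C5 drops to a single bond.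

A careful reader now wants three things. Where do the structures come from? How high is the saddle point? How far does that height differ from level to level? The saddle point and the minima on both sides were optimised at B3LYP-D3(BJ)/def2-SVP in the gas phase, and every other level named here is a single point on those structures.

Unless the sentence names something else, read every energy as electronic energy at B3LYP-D3(BJ)/def2-SVP in the gas phase and every barrier as measured from the minimum at the reactant end of the path. The path that carries H9 from C9 to C5 crosses a barrier of 4.1 kcal/mol above the minimum at the reactant end of the path, in electronic energy at B3LYP-D3(BJ)/def2-SVP in the gas phase.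

What does a second basis set give? Here the path shows a barrier of 4.4 kcal/mol above the minimum at the reactant end of the path, in electronic energy at B3LYP-D3(BJ)/6-31G(d)//B3LYP-D3(BJ)/def2-SVP in the gas phase. Next comes a different density functional on two basis sets. The first of these brings a barrier of 5.4 kcal/mol above the minimum at the reactant end of the path, in electronic energy at ωB97X-D/6-311+G(d,p)//B3LYP-D3(BJ)/def2-SVP in the gas phase. The other brings a barrier of 5.8 kcal/mol above the minimum at the reactant end of the path, in electronic energy at ωB97X-D/def2-TZVP//B3LYP-D3(BJ)/def2-SVP in the gas phase. One further functional remains, and with it the step carries a barrier of 6.7 kcal/mol above the minimum at the reactant end of the path, in electronic energy at ωB97M-V/def2-TZVP//B3LYP-D3(BJ)/def2-SVP in the gas phase.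

What separates the two ends of the path? The calculation starts from a -17.1 kcal/mol reaction energy between the minima at the two ends of the path, in electronic energy at B3LYP-D3(BJ)/def2-SVP in the gas phase. The second basis set brings a -18.2 kcal/mol reaction energy between the minima at the two ends of the path, in electronic energy at B3LYP-D3(BJ)/6-31G(d)//B3LYP-D3(BJ)/def2-SVP in the gas phase. The next pair of levels has a -21.0 kcal/mol reaction energy between the minima at the two ends of the path, in electronic energy at ωB97X-D/6-311+G(d,p)//B3LYP-D3(BJ)/def2-SVP in the gas phase. Its partner has a -20.8 kcal/mol reaction energy between the minima at the two ends of the path, in electronic energy at ωB97X-D/def2-TZVP//B3LYP-D3(BJ)/def2-SVP in the gas phase. The remaining level closes the series with a -21.7 kcal/mol reaction energy between the minima at the two ends of the path, in electronic energy at ωB97M-V/def2-TZVP//B3LYP-D3(BJ)/def2-SVP in the gas phase.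

How large is each shift in the barrier against the level of the geometry? Take the levels in the same order. For the second basis set, set against B3LYP-D3(BJ)/def2-SVP, B3LYP-D3(BJ)/6-31G(d)//B3LYP-D3(BJ)/def2-SVP moves the barrier, counted from the minimum at the reactant end of the path, by 0.3 kcal/mol: the two values count as about the same; both barriers are in electronic energy in the gas phase. Turning to the next level, set against B3LYP-D3(BJ)/def2-SVP, ωB97X-D/6-311+G(d,p)//B3LYP-D3(BJ)/def2-SVP raises the barrier, counted from the minimum at the reactant end of the path, by 1.3 kcal/mol; both barriers are in electronic energy in the gas phase. For its partner, set against B3LYP-D3(BJ)/def2-SVP, ωB97X-D/def2-TZVP//B3LYP-D3(BJ)/def2-SVP raises the barrier, counted from the minimum at the reactant end of the path, by 1.7 kcal/mol; both barriers are in electronic energy in the gas phase. For the remaining level, set against B3LYP-D3(BJ)/def2-SVP, ωB97M-V/def2-TZVP//B3LYP-D3(BJ)/def2-SVP raises the barrier, counted from the minimum at the reactant end of the path, by 2.6 kcal/mol; both barriers are in electronic energy in the gas phase.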